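In `C[C:11]1=[C:4](C(F)(F)F)[C@H:2]2[C:1](=O)[O:9][C@@H:3]1[C:7](C(F)(F)F)=[CH:10]2>>O=[C:1]=[O:9].C[c:11]1[cH:3][c:7](C(F)(F)F)[cH:10][cH:2][c:4]1C(F)(F)F` the two bridgehead carbons, C2 and C3, each carry one hydrogen; beside C2 stand C4, which bears a trifluoromethyl group, and C10, which bears a hydrogen, and beside C3 stand C11, which bears the methyl group, and C7, which bears the second trifluoromethyl group. As drawn, from left to right, this step is a retro-Diels-Alder loss of carbon dioxide from the bicyclic adduct of a 2-pyrone and an alkyne. Three bridges join C2 to C3 in the reactant: the doubly bonded pair C4 and C11, the doubly bonded pair C10 and C7, and the ester bridge of C1 and O9, where C1 holds a carbonyl oxygen and is tied to C2, and O9 is tied to C3. The ester bridge is the part that leaves. C2-C1 breaks and C3-O9 breaks. O9-C1 rises to a double bond, and C1 now bears two doubly bonded oxygens as the carbon of carbon dioxide. In the carbon frame, C2-C10, C2-C4, C7-C3 and C3-C11 gain double-bond character, while C10-C7 and C4-C11 give up double-bond character. New in the other product is a six-membered benzene ring, in which C2 and C3 are ring carbons, each bearing one hydrogen and two ring neighbours. On geometries from B3LYP-D3(BJ)/def2-SVP throughout: electronic energies in the gas phase, with barriers from the reactant at its lowest located minimum. Between M06-2X/def2-TZVP and ωB97M-V/def2-TZVP this step's barrier moves by -0.2 kcal/mol: from 22.9 kcal/mol to 22.7 kcal/mol. That move has a median of -0.4 kcal/mol in its class (357 steps computed alike) and runs from -0.7 kcal/mol to -0.1 kcal/mol in eight of ten: this step lies inside that span. For a next step computed alike expect the barrier at ωB97M-V/def2-TZVP within 0.3 kcal/mol of its barrier at M06-2X/def2-TZVP plus the class's median: in the class itself that held for eight of ten or more of the steps. Taken as it is, this step's barrier at M06-2X/def2-TZVP misses the one at ωB97M-V/def2-TZVP by 0.2 kcal/mol; the sum with the median, 22.5 kcal/mol, is 0.2 kcal/mol off, within the allowance. The 357 steps counted include this step.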